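The forecaster could see the structures of both sides and the bonds that change, but no number from the calculation. The reaction as drawn is `CC1(C)[C@@H](CC=C(C)C)Cc2c(n(CCCO)c(cc2OC(N[c:4]2[cH:5][cH:3]c(c(Cl)c2)F)=O)=O)C1.[CH3:6]>>N(C(Oc1cc(n(CCCO)c2CC(C)([C@H](Cc12)CC=C(C)C)C)=O)=O)[C:4]1[C@H:5]([CH:3]=C(F)C(=C1)Cl)[CH3:6]`.

As drawn, the step is an addition of a small carbon radical to a ring carbon of a six-membered aromatic ring.

What changes in the drawing? The methyl carbon C6 bonds to the ring carbon C5, which sits between C3 and C4, and C4 bears the carbamate nitrogen. In the product C5 carries the new methyl group and one hydrogen, and C4-C5 and C5-C3 are drawn as single bonds. C5-C6 is the one bond that forms.

What should set the height of the barrier? The forecaster reasoned that the attack should cost the ring its aromatic character and that a strong new carbon-carbon bond should repay part of that cost. It reasoned that the unpaired electron should land on C4, where the nitrogen lone pair could help a little. The forecaster judged that the carbamate carbonyl should withdraw some of that help. The forecaster expected chlorine and fluorine to have only a small effect because the methyl radical should be nearly neutral in polarity. The forecaster reasoned that electronic energies should leave out zero-point effects and that weak dispersion attraction in the large substrate should bring the barrier down slightly.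

How long should the forming bond be? The forecaster expected an exothermic step to have a fairly early transition state. It reasoned that such a transition state should leave C5-C6 long, beyond a normal single bond.

Behind both energies and geometries stands OrbMol v2, which is a neural network potential. Counting starts at the separated molecules, in gas-phase electronic energy.

How high does the barrier lie? Methyl addition at C5 meets a barrier of 6.7 kcal/mol. The blind forecast of 8.0 kcal/mol for the barrier turned out 1.3 kcal/mol too high. The step as drawn has a reaction energy of -19.5 kcal/mol between the separate, relaxed molecules of the two sides. The path began from a single starting conformer.

What happens to the two ring bonds at C5? The calculation shows a C4-C5 distance of 1.39 Å in the path's first minimum and C5-C3 at 1.39 Å in the path's first minimum. Next come C4-C5 at 1.42 Å in the transition structure and C5-C3 at 1.41 Å at the transition state. The third picture has C4-C5 of length 1.50 Å at the path's product end and C5-C3 at 1.50 Å at the product end.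

That leaves the new bond. The optimised structures have C5-C6 of length 1.54 Å at the product end of the path and C5-C6 at 2.20 Å in the transition structure. The forecast of 2.29 Å for C5-C6 turned out 0.09 Å too long. The potential imitates ωB97M-V in def2-TZVPD. To match DFT on like steps, the energy of the separated reactants was raised by four tenths of a kcal/mol.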